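`C[C:3]1(C)[O:5][CH:6]=[C:2]1F>>C[C:3](C)=[C:2](F)[CH:6]=[O:5]` and `CC(=O)O[C:2]1=[CH:6][O:5][C:3]1(C)C>>CC(=O)O[C:2]([CH:6]=[O:5])=[C:3](C)C`.

Taken from left to right as drawn, the one reaction is a four-electron ring opening of a 2H-oxete and so is the other.

In the fluoro member and the acetoxy member alike, the left-hand side is a four-membered ring of three carbon atoms and one oxygen atom, and the right-hand side is an open chain. Around the ring the atoms run C2, C3, O5, C6 and back to C2: C3 carries two methyl groups, C6 carries one hydrogen, and C2 and C6 share the ring's double bond. On the right-hand side the same atoms stand in the chain O5, C6, C2, C3, with O5 at one end as a carbonyl oxygen and C3 at the other. The O5-C3 bond is gone from the right-hand side, so the ring is open. The O5-C6 bond rises to a double bond, C2-C3 rises to a double bond, and C6-C2 drops to a single bond. The one group that is changed stands on C2: a fluorine atom in the fluoro member, and in the acetoxy member an acetoxy group, with one oxygen atom between C2 and its carbonyl carbon. C2 is an atom whose bonds change, and the group sits directly on it on the left-hand side and on the right-hand side alike.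

A difference of 1.0 kcal/mol or less is too close to call; above that, the lower reaction energy is the more negative or less positive one; the reaction energies compared are electronic ones, for the gas phase; either member's reaction energy is a difference between the reactant and the product, each at its lowest located minimum: right-hand side less left-hand side; the same structures, those optimised at B3LYP-D3(BJ)/def2-SVP, are used at both levels.

The fluoro member has a reaction energy of -32.5 kcal/mol at B3LYP-D3(BJ)/def2-SVP, the acetoxy member one of -27.5 kcal/mol, so that the fluoro member lies 5.0 kcal/mol lower.

At B3LYP-D3(BJ)/def2-TZVP, -32.8 kcal/mol is computed as the reaction energy of the fluoro member, -29.7 kcal/mol as that of the acetoxy member, so that the fluoro member lies 3.1 kcal/mol lower.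

The difference, the acetoxy member's reaction energy less the fluoro member's, is what a formal exchange would cost or give: the acetoxy member's reaction forwards together with the fluoro member's backwards.

Putting B3LYP-D3(BJ)/def2-TZVP in place of B3LYP-D3(BJ)/def2-SVP shifts the fluoro member's reaction energy by -0.3 kcal/mol and the acetoxy member's by -2.2 kcal/mol; the difference reads +5.0 kcal/mol at B3LYP-D3(BJ)/def2-SVP and +3.1 kcal/mol at B3LYP-D3(BJ)/def2-TZVP and so changes by 1.9 kcal/mol.

For this class the count runs over 368 pairs, which draw on 264 reactions: signs aside, the median is 0.9 kcal/mol for a reaction energy's shift and 0.6 kcal/mol for a difference's change, and 1.2 kcal/mol bounds the change in eight pairs out of ten; of 303 pairs with a lower member at B3LYP-D3(BJ)/def2-SVP, that member is still the lower at B3LYP-D3(BJ)/def2-TZVP in 286, the other one in none, and the call is too close in 17; this pair is part of that count.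

For a pair of the class that was not counted, take the difference as it stands at B3LYP-D3(BJ)/def2-SVP and use that value at B3LYP-D3(BJ)/def2-TZVP: eight pairs out of ten stay within 1.2 kcal/mol; in 286 of the 303 ranked pairs the lower member stays the same; one reaction energy alone shifts by 0.9 kcal/mol in the median, more than the 0.6 kcal/mol of a difference but short of double; what is measured is the change of level, not the error of either level.

In this pair the difference changes by 1.9 kcal/mol, outside the rule's 1.2 kcal/mol; at B3LYP-D3(BJ)/def2-SVP as at B3LYP-D3(BJ)/def2-TZVP, the lower reaction energy belongs to the fluoro member.

How often such an estimate holds was counted on some computed cases of the class; for further cases it may hold less often.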